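Bonds to break in `Cc1ccc([C:4]2=[CH:1][CH2:9][C:3](=[O:8])[C@H:7]2C)cc1>>Cc1ccc(/[C:4]([CH:1]=[CH2:9])=[CH:7]/C)cc1.[C-:3]#[O+:8]`: C9-C3 and C7-C3, the two ring bonds at the carbonyl carbon. The step drawn here, read from left to right, is a cheletropic loss of carbon monoxide from a cyclic ketone to a diene. The reactant is a five-membered ring of C4, C1, C9, C3 and C7. C3 is the ketone carbon, double-bonded to O8 and flanked by C7 and by C9, a methylene. C7 carries one hydrogen and a methyl group and is the one stereocentre as drawn. C4 carries the para-tolyl group and is double-bonded to C1, which has one hydrogen. No new bond joins atoms that were apart in the reactant. In the diene, C1-C4 drops to a single bond, C9-C1 rises to a double bond and C4-C7 rises to a double bond. The four-carbon chain of the diene runs C9, C1, C4, C7. C3 and O8 leave as carbon monoxide, drawn with a triple bond, C3 carrying the formal negative charge and O8 the formal positive one. No structure was relaxed in a solvent model: each such model acts on the gas-phase geometries as they are; every barrier here is an electronic energy at B3LYP-D3(BJ)/def2-SVP; as its zero a barrier has the reactant at its lowest located minimum. In a conductor-like polarizable continuum model of acetonitrile this step's barrier is 60.1 kcal/mol; in the SMD (solvation model based on density) continuum model of acetonitrile it is 61.2 kcal/mol: a change of +1.1 kcal/mol. Among the steps counted for the class, 453 in all, a median shift of +1.3 kcal/mol is found, and a span of +1.0 kcal/mol to +2.1 kcal/mol for eight of ten; this step, itself counted, lies within that span. When a further step of the class is taken up, the estimate of the barrier in the SMD model of acetonitrile is the value in the conductor-like model of acetonitrile plus 1.3 kcal/mol; that estimate has a margin of 0.8 kcal/mol, the span's greatest distance from the median; the margin is on the shift alone, not on how true either model is; at 0.8 kcal/mol the margin is over half of the median's 1.3 kcal/mol: the rule says which way the barrier shifts rather than how far. With this step's own numbers the rule reads 60.1 kcal/mol plus 1.3 kcal/mol, or 61.4 kcal/mol, while the SMD model of acetonitrile gives 61.2 kcal/mol; the two lie 0.2 kcal/mol apart, inside the margin; the barrier in the conductor-like model of acetonitrile, left as it is, lies 1.1 kcal/mol from the value computed in the SMD model of acetonitrile.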